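At the reactant end of the path, every bond stands as drawn on the left of the reaction, which reads `C[CH2:1][OH:9].C[C@H](c1cc(F)cc(F)c1)[CH:5]=[O:7]>>C[CH:1]=[O:9].C[C@H](c1cc(F)cc(F)c1)[CH2:5][OH:7]`. As drawn, from left to right, this step is an uncatalysed transfer of two hydrogens from an alcohol to a carbonyl group.

The left side holds two molecules. In the smaller one, C1 carries a methyl group, O9 and two hydrogens, one of them H1, and O9 carries H9. In the larger one, C5 carries a hydrogen and is double-bonded to O7. C5 is also joined to a carbon that bears a methyl group, a hydrogen and a benzene ring with two fluorine atoms.

The right side shows C1 double-bonded to O9, with C5 now carrying the former H1 and O7 carrying the former H9. Reading one side against the other, two bonds must break, H1-C1 and O9-H9, and two must form, H1-C5 and H9-O7. H1 goes from C1 to C5, and H9 goes from O9 to O7. C1-O9 rises to a double bond, and C5-O7 drops to a single bond. The carbon that bears the ring keeps its four bonds as drawn.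

For the energies to come, the level is B3LYP-D3(BJ)/def2-SVP in the gas phase, the energies are given in electronic energy and a barrier is counted from the complex of the two partners, unless something else is named. The bond orders are of Wiberg's kind, in the IAO basis.

Where do H1 and H9 stand on the climb, H1 between C1 and C5, H9 between O9 and O7? Once 26% of the stretch of the path in which the bonds change lies behind, the electronic energy at B3LYP-D3(BJ)/def2-SVP in the gas phase has come to 20.1 kcal/mol above the complex of the two partners; H1-C5 measures 1.64 Å (bond order 0.14), H9-O7 measures 1.49 Å (0.16), H1-C1 measures 1.13 Å (0.79), O9-H9 measures 0.99 Å (0.71).

Where does the transition state lie? The transition state comes at 49% of the stretch of the path in which the bonds change.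

And where does it stand by the bond orders of H1-C5, H9-O7, H1-C1 and O9-H9? Early or late is judged here by the bond orders: on average the four forming and breaking bonds have come 49% of their way at the transition state (early under 40%, late over 60%), which makes it central; the place on the way, in per cent of the stretch, is a second measure.

How high is the transition state? The calculation puts the climb to it at a barrier of 30.6 kcal/mol at B3LYP-D3(BJ)/def2-SVP in the gas phase, in electronic energy, above the complex of the two partners. Beside it stands a barrier of 34.4 kcal/mol at ωB97M-V/def2-TZVP//B3LYP-D3(BJ)/def2-SVP in the gas phase, in electronic energy, above the complex of the two partners.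

What has become of H1-C1 and O9-H9 on the far side of the transition state? Once 94% of the stretch of the path in which the bonds change lies behind, the electronic energy at B3LYP-D3(BJ)/def2-SVP in the gas phase has come to 12.3 kcal/mol above the complex of the two partners; H1-C5 measures 1.11 Å (bond order 0.88), H9-O7 measures 0.98 Å (0.76), H1-C1 measures 1.83 Å (0.06), O9-H9 measures 1.61 Å (0.11).

The point at 94% of that stretch is not the path's end: its energy stands 13.0 kcal/mol above the minimum at the product end of the path. The calculation gives the step a -0.7 kcal/mol reaction energy at B3LYP-D3(BJ)/def2-SVP in the gas phase, in electronic energy, between the minima at the two ends of the path.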